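`CC(=O)c1ccc(/[C:5](=[CH:7]/[CH:6]=[CH2:3])[CH:9]=[CH2:1])cc1>>CC(=O)c1ccc([C:5]2=[CH:9][CH2:1][CH2:3][CH:6]=[CH:7]2)cc1`

`C1CC1/[C:5](=[CH:7]/[CH:6]=[CH2:3])[CH:9]=[CH2:1]>>C1CC1[C:5]1=[CH:9][CH2:1][CH2:3][CH:6]=[CH:7]1`

The pair shown is made of two reactions of a single class: each time, from left to right as drawn, a 6 pi electrocyclic ring closure.

The 4-acetylphenyl member and the cyclopropyl member have the same six-carbon chain on their left-hand sides, linked in the order C1, C9, C5, C7, C6, C3. The double bonds of that chain are C9-C1, C5-C7 and C3-C6, so it is a triene with a methylene group at each end. On the right-hand side of each reaction stands a ring of six carbons with two double bonds in it. The bond found only on the right-hand side is C3-C1, a new single bond between the two carbons that end the chain on the left. C6-C7 and C5-C9, single on the left, each rise to a double bond. C3-C6, C7-C5 and C9-C1 each drop to a single bond. No bond is gone outright: every pair of atoms joined on the left is still joined on the right.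

The one group changed is the group on C5. The 4-acetylphenyl member carries a benzene ring there, joined through one ring carbon. The acetyl group lies at the para position of that benzene ring, away from every atom whose bonds change. The cyclopropyl member carries a cyclopropyl group there, joined through one of its carbons. C5 is itself an atom whose bonds change, so on both sides each group stands directly on such an atom: on the left C5 has its double bond to C7 and a single bond to C9, and on the right its double bond to C9 and a single bond to C7, inside the ring.

Lower means further towards the negative; at 1.0 kcal/mol or less apart, two reaction energies are too close to call; a reaction energy is, for both members, the difference between the reactant and the product, each at its lowest located minimum, left-hand side subtracted from right-hand side; in the solvent model no structure is relaxed again: reactants and products stand as optimised in the gas phase; only the medium changes; the reaction energies stay electronic and at B3LYP-D3(BJ)/def2-SVP.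

The reaction energies in the gas phase are -18.8 kcal/mol (the 4-acetylphenyl member) and -17.2 kcal/mol (the cyclopropyl member); the 4-acetylphenyl member's reaction energy is the lower of the two, by 1.6 kcal/mol.

Taken in a conductor-like polarizable continuum model of toluene, the reaction energy is -18.6 kcal/mol in the 4-acetylphenyl member's case and -16.8 kcal/mol in the cyclopropyl member's: the 4-acetylphenyl member is lower in reaction energy by 1.8 kcal/mol.

Run the cyclopropyl member's reaction forwards and the 4-acetylphenyl member's backwards, on paper: the energy of that exchange is the cyclopropyl member's reaction energy less the 4-acetylphenyl member's.

The shifts from the gas phase to the conductor-like model of toluene are +0.2 kcal/mol (the 4-acetylphenyl member) and +0.4 kcal/mol (the cyclopropyl member); the difference between the two changes by 0.2 kcal/mol, from +1.6 kcal/mol to +1.8 kcal/mol.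

From 97 reactions of this class 146 pairs were formed and counted: 0.1 kcal/mol is the median size of a difference's change, 0.2 kcal/mol that of a reaction energy's shift; in eight pairs out of ten the change is 0.3 kcal/mol or less; ranking is possible in the gas phase for 101 pairs: in the conductor-like model of toluene the ranking comes out the same in 97, opposite in none, too close to call in 4; the pairs counted for the class include this pair.

If a further pair from the class is to be judged, the difference in the gas phase serves as the estimate in the conductor-like model of toluene, to within 0.3 kcal/mol eight times out of ten; of the 101 ranked pairs the ranking survives in 97; single reaction energies are shifted at least twice as much, 0.2 kcal/mol against 0.1 kcal/mol in the median; agreement between the two settings is counted; the accuracy of the continuum model is a separate matter.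

Carried over unchanged, this pair's difference would be off by 0.2 kcal/mol, within the 0.3 kcal/mol allowed; the ranking is the same both times: the 4-acetylphenyl member lies lower in the gas phase and in the conductor-like model of toluene.

How often such an estimate holds was counted on some computed cases of the class; for further cases it may hold less often.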